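`CCC[C:1](CCC)=[O+:9][O-:3].C[OH:6]`

Take the bonds that have to be made and broken, C1-O6 and O3-H6 on the making side and O6-H6 on the breaking side, and read them off the reaction as drawn: `CCC[C:1](CCC)=[O+:9][O-:3].C[OH:6]>>CCC[C:1](CCC)([O:9][OH:3])[O:6]C`. As drawn, from left to right, this step is an addition of the O-H bond of a single water or alcohol molecule across a carbonyl oxide, computed in the gas phase.

What do you have on the left? One molecule is the carbonyl oxide `CCC[C:1](CCC)=[O+:9][O-:3]`: C1 carries two propyl chains and a double bond to O9, O9 bears the formal positive charge, and O3, bonded to O9 alone, bears the formal negative charge. The other is methanol, `C[OH:6]`, in which O6 holds a methyl group and H6. And on the right? You find one molecule, `CCC[C:1](CCC)([O:6]C)[O:9][OH:3]`. Its atoms carry no formal charge. Look at C1 there: it has four single bonds, two to the propyl chains, one to O6 and one to O9. What becomes of the methanol oxygen? C1-O6 forms, and that puts a methoxy group on C1. Where does H6 end up? H6 passes from O6 to O3: O6-H6 breaks and O3-H6 forms, and O3 now closes a hydroperoxy group on C1. And the double bond? C1-O9 drops to a single bond.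

Electronic energies in the gas phase are used throughout; the two levels differ in how the energy is computed, not in the structures: the geometries are those of B3LYP-D3(BJ)/def2-SVP; a reaction energy is the difference between the separate, relaxed molecules of the two sides. This step's reaction energy reads -36.3 kcal/mol at B3LYP/def2-SVP and -43.3 kcal/mol at B3LYP-D3(BJ)/def2-SVP: a shift of -7.0 kcal/mol. Among the 95 steps counted for this class, shifts run from -6.9 kcal/mol to -2.8 kcal/mol in eight cases of ten, with a median of -4.5 kcal/mol; among those counted, this step lies under that span. As to a further step of the class, take 4.5 kcal/mol off its reaction energy at B3LYP/def2-SVP to estimate the one at B3LYP-D3(BJ)/def2-SVP, give or take 2.4 kcal/mol (how far that span reaches from its median); what the margin covers is the shift's spread among the counted steps, not the error of either level. For this step the rule yields -36.3 kcal/mol less 4.5 kcal/mol, that is -40.8 kcal/mol, against -43.3 kcal/mol at B3LYP-D3(BJ)/def2-SVP; the difference, 2.5 kcal/mol, is outside the margin.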